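Student: When someone quotes the barrier of this rearrangement, which number do they mean?

Tutor: Start with the drawing. The reactant `c1coc([C@H:7]([CH:1]=[CH2:5])[O:8][C:9]#[N:3])n1` has a carbon, C7, that bears three groups: an oxazole ring, a vinyl group made of C1 and C5, and the oxygen O8 of a cyanate group. That oxygen is joined to C9, and C9 carries the terminal nitrogen N3. Count along the chain from N3 through C9, O8, C7 and C1 to C5, and you have six atoms. In the product `c1coc(/[CH:7]=[CH:1]\[CH2:5][N:3]=[C:9]=[O:8])n1` the nitrogen sits on C5 and the oxygen is free of C7. So N3-C5 forms and O8-C7 breaks. C7-C1 and O8-C9 rise to double bonds, C9-N3 drops from a triple to a double bond, and C1-C5 drops to a single bond. The reacting atoms form a ring of six atoms at the transition state.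

What would one say with the structures alone? The forecaster reasoned that the nitrogen lone pair is well placed to reach the methylene end and that the cyanate oxygen leaves readily. It thought that the heterocycle on the allylic carbon should support partial positive character there, and that the growing conjugation of the new alkene with the ring should ease the climb further. It expected a mild cost from keeping the ring near coplanar with the forming alkene. For the reaction energy, the forecaster argued that the isocyanate has stronger bonds overall than the cyanate, and that the product should profit from conjugation. It judged that the cis alkene would cost something but would leave a strongly exothermic step.

Now we need a convention: energies are given in electronic energy at ωB97M-V/def2-TZVP//B3LYP-D3(BJ)/def2-SVP in the gas phase, unless something else is named, and a barrier is counted from the reactant at its lowest located minimum. For this saddle point the calculation finds a barrier in electronic energy above the reactant at its lowest located minimum at ωB97M-V/def2-TZVP//B3LYP-D3(BJ)/def2-SVP in the gas phase that comes to 14.3 kcal/mol. On the height of the climb, the blind forecast of 22.0 kcal/mol for the barrier in electronic energy above the reactant at its lowest located minimum at ωB97M-V/def2-TZVP//B3LYP-D3(BJ)/def2-SVP in the gas phase lies 7.7 kcal/mol over the calculated value. The blind forecast of -26.0 kcal/mol for the reaction energy in electronic energy between the separate, relaxed molecules of the two sides at ωB97M-V/def2-TZVP//B3LYP-D3(BJ)/def2-SVP in the gas phase lies 8.2 kcal/mol over the calculated value.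

From here the kind of energy is changed, one term at a time. With the vibrational ground level added, going from electronic energy to electronic energy with zero-point energy at B3LYP-D3(BJ)/def2-SVP in the gas phase moves the barrier, counted from the reactant at its lowest located minimum, by 1.0 kcal/mol, which counts as about the same. The enthalpy of activation is the enthalpy of the transition state minus that of the reactant, with thermal terms included on both sides. For this step, going from electronic energy to enthalpy at B3LYP-D3(BJ)/def2-SVP in the gas phase lowers the barrier, counted from the reactant at its lowest located minimum, by 1.3 kcal/mol. Next comes the free energy, where going from electronic energy to free energy (harmonic, 1 atm) at B3LYP-D3(BJ)/def2-SVP in the gas phase moves the barrier, counted from the reactant at its lowest located minimum, by 0.3 kcal/mol, which counts as about the same. If the low modes are treated after Grimme, going from electronic energy to free energy (low modes after Grimme, 1 atm) at B3LYP-D3(BJ)/def2-SVP in the gas phase moves the barrier, counted from the reactant at its lowest located minimum, by 0.4 kcal/mol, which counts as about the same. With the standard state changed, the optimised structures yield a barrier in free energy (harmonic, 1 M) above the reactant at its lowest located minimum at ωB97M-V/def2-TZVP//B3LYP-D3(BJ)/def2-SVP in the gas phase that comes to 14.6 kcal/mol.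

The remaining question is where the count starts. The same saddle point also has a barrier in electronic energy above the minimum at the reactant end of the path at ωB97M-V/def2-TZVP//B3LYP-D3(BJ)/def2-SVP in the gas phase that comes to 14.3 kcal/mol.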